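`CC(C)(C)O[CH2:5][C:7](=O)[N:6]=[N+:3]=[N-:2]>>CC(C)(C)O[CH2:5][N:6]=[C:7]=O.[N:3]#[N:2]`

`CC(=O)OC[CH2:5][C:7](=O)[N:6]=[N+:3]=[N-:2]>>CC(=O)OC[CH2:5][N:6]=[C:7]=O.[N:3]#[N:2]`

The two reactions shown share their class: either one, taken from left to right as drawn, is a Curtius rearrangement.

In the tert-butoxy member and the acetoxymethyl member alike, the left-hand side is a single molecule, an acyl azide: the carbonyl carbon C7 is bonded to C5 and to N6, and N6 carries the chain of N3 and N2, with a formal positive charge on N3 and a formal negative charge on N2. The right-hand side holds two molecules free of formal charges: an isocyanate, in which N6 is bonded to C5 and to C7, and dinitrogen, made up of N3 and N2. The right-hand side has one new bond, C5-N6. Two bonds are gone, C5-C7 and N6-N3. C7-N6, drawn single on the left-hand side, rises to a double bond, and N3-N2, drawn double there, rises to a triple bond. The one group that is changed stands on C5, an atom whose bonds change, on both sides of each reaction. In the tert-butoxy member it is a tert-butoxy group, bonded to C5 through its oxygen. In the acetoxymethyl member it is an acetoxymethyl group, whose methylene carbon is bonded to C5 and carries the acetate oxygen. The atom of the group that is bonded to C5 stands two bonds from C7 on the left-hand side and two bonds from N6 on the right-hand side.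

A difference of 1.0 kcal/mol or less is too close to call; above that, the lower reaction energy is the more negative or less positive one; what is compared throughout is the electronic reaction energy at B3LYP-D3(BJ)/def2-SVP; reactants and products keep their gas-phase structures, and the solvent model is applied to these in a single-point calculation; a reaction energy is, for both members, the difference between the separate, relaxed molecules of the two sides, left-hand side subtracted from right-hand side.

For the reaction energy in the gas phase the calculation returns -48.1 kcal/mol for the tert-butoxy member and -44.5 kcal/mol for the acetoxymethyl member: a difference of 3.6 kcal/mol, and the tert-butoxy member lies lower.

In a conductor-like polarizable continuum model of acetonitrile, -46.7 kcal/mol is computed as the reaction energy of the tert-butoxy member, -43.9 kcal/mol as that of the acetoxymethyl member, so that the tert-butoxy member lies 2.8 kcal/mol lower.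

The difference, the acetoxymethyl member's reaction energy less the tert-butoxy member's, is itself a reaction energy: that of a formal exchange, the acetoxymethyl member's reaction run forwards and the tert-butoxy member's run backwards.

The step from the gas phase to the conductor-like model of acetonitrile changes the reaction energy of the tert-butoxy member by +1.4 kcal/mol and that of the acetoxymethyl member by +0.6 kcal/mol; with its sign, the difference is +3.6 kcal/mol before and +2.8 kcal/mol after the change, 0.8 kcal/mol apart.

Within the class (297 counted pairs from 203 reactions), the median sizes are 0.6 kcal/mol for the shift of a reaction energy and 0.4 kcal/mol for the change of a difference; in eight pairs out of ten the change stays at 0.9 kcal/mol or less; of 148 pairs with a lower member in the gas phase, that member is still the lower in the conductor-like model of acetonitrile in 124, the other one in none, and the call is too close in 24; this pair is part of that count.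

In the case of one more pair from this class, take the difference as it stands in the gas phase and use that value in the conductor-like model of acetonitrile: eight pairs out of ten stay within 0.9 kcal/mol; in 124 of the 148 ranked pairs the lower member stays the same; one reaction energy alone shifts by 0.6 kcal/mol in the median, more than the 0.4 kcal/mol of a difference but short of double; the 0.9 kcal/mol reflects how the differences scatter, not how accurate the continuum model is.

Held against that rule, this pair's difference changes by 0.8 kcal/mol, within the rule's 0.9 kcal/mol; in the gas phase as in the conductor-like model of acetonitrile, the lower reaction energy belongs to the tert-butoxy member.

How often such an estimate holds was counted on some computed cases of the class; for further cases it may hold less often.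

The gas-phase reaction energies are better taken from ωB97M-V/def2-TZVP, which on the same geometries gives -57.6 kcal/mol for the tert-butoxy member and -53.3 kcal/mol for the acetoxymethyl member.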